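What does the barrier of the step `[H]/[N:2]=[C:6](/C)[C:3](C)(N)[CH:7]=O>>C/[C:6]([NH:2][CH:7]=O)=[C:3](/C)N` come to in two kinds of calculation, where does this step stand among its class, and what do I allow for on a next step of that class?

N2-C7 has to form and C3-C7 has to break in this step. By its class are meant the steps of two public data sets, computed anew, that share its pattern of bonds formed, broken and changed in order between the same elements.

Let us read the reactant atom by atom. One molecule goes in and one comes out, an isomer of it. Neither structure carries a formal charge, and neither contains a ring. N2 is an imine nitrogen: it carries one hydrogen and a double bond to C6. C6 carries a methyl group and is joined to C3. C3 has four neighbours: C6, a methyl group, an amino group and C7. C7 is the carbon of a formyl group, with its own hydrogen and its oxygen.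

The formyl group on C3 therefore passes to N2, and the hydrogen on N2 stays where it is. Two further bonds change in the same step: N2-C6 drops to a single bond and C6-C3 rises to a double bond. The methyl groups and the amino group keep their places. The reacting atoms N2, C6, C3 and C7 form a ring of four atoms at the saddle point.

What is new in the product is a formamide unit, with N2 bearing its hydrogen, C6 and the formyl carbon, and a carbon-carbon double bond whose two ends each bear a methyl group and one nitrogen.

The geometries come from B3LYP-D3(BJ)/def2-SVP; the barriers, electronic energies in the gas phase, count from the minimum at the reactant end of the path. At M06-2X/def2-TZVP this step's barrier is 52.8 kcal/mol, at ωB97M-V/def2-TZVP 54.5 kcal/mol: a move by +1.7 kcal/mol. In its class, 282 steps computed alike, the same change comes to -0.1 kcal/mol in the median and to between -0.8 kcal/mol and +1.0 kcal/mol in eight of ten: this step lies over the upper end of that span. A small median move, -0.1 kcal/mol: what counts on a next step of this class computed alike is the allowance, 1.1 kcal/mol around the barrier at M06-2X/def2-TZVP with the median added: it held in eight of ten or more of these steps. For this step the sum is 52.7 kcal/mol and the barrier at ωB97M-V/def2-TZVP 54.5 kcal/mol: 1.8 kcal/mol apart, outside the allowance; without the median added the miss is 1.7 kcal/mol; this step is one of the 282 steps counted.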